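Take `CC[N+:8](=[CH2:6])[O-:1].C/[CH:9]=[CH:2]/[N+](=O)[O-]>>CC[N:8]1[CH2:6][C@@H:9](C)[C@H:2]([N+](=O)[O-])[O:1]1` and ask what sits on the reacting atoms. C6 carries two hydrogens and stands next to N8, which bears an ethyl group and the oxygen O1. On the other partner, C9 bears a methyl group and C2 a nitro group. Which bonds have to change? As drawn, C6-C9 and O1-C2 form, C6-N8 and C9-C2 each drop to a single bond, and a ring of five atoms closes. As drawn, from left to right, this step is a 1,3-dipolar cycloaddition of a nitrone to an alkene.

What could a reader expect before any calculation? The forecaster reasoned that a small nitrone and a strongly activated alkene should meet over an easy climb. The forecaster argued that two pi bonds traded for two sigma bonds and a ring should make the step strongly downhill. Those claims need a defined energy before they can be tested. What kind of energy, and from which zero? What follows is electronic energy at ωB97M-V/def2-TZVP on geometries from B3LYP-D3(BJ)/def2-SVP in the gas phase, with each barrier counted from the separated molecules, wherever nothing else is named.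

How high, then, is the saddle point? The calculation gives a barrier of 9.6 kcal/mol at ωB97M-V/def2-TZVP//B3LYP-D3(BJ)/def2-SVP in the gas phase, in electronic energy, above the separated molecules. The blind forecast of 9.5 kcal/mol for the barrier in electronic energy above the separated molecules at ωB97M-V/def2-TZVP//B3LYP-D3(BJ)/def2-SVP in the gas phase proved 0.1 kcal/mol too low, which counts as a hit.

Does that count depend on its starting point? The path also has a minimum at its reactant end, the complex of the two partners. The same saddle point presents a barrier of 15.9 kcal/mol at ωB97M-V/def2-TZVP//B3LYP-D3(BJ)/def2-SVP in the gas phase, in electronic energy, above the complex of the two partners. How far apart do the two zeros lie? Counted from the complex of the two partners the barrier in electronic energy at B3LYP-D3(BJ)/def2-SVP in the gas phase is 9.6 kcal/mol higher than counted from the separated molecules. One caution: in a basis of this size each partner borrows the other's basis functions once the two are close, which lowers the complex and the transition state by a few kcal/mol against the separated molecules (basis-set superposition).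

What does the method contribute, with the structures held fixed? One set of structures, the saddle point and the minima on both sides as optimised at B3LYP-D3(BJ)/def2-SVP, gives a barrier in electronic energy above the separated molecules in the gas phase of 2.0 kcal/mol at B3LYP-D3(BJ)/def2-SVP, 10.2 kcal/mol at B3LYP/6-31G(d), 8.9 kcal/mol at B3LYP-D3(BJ)/def2-TZVP, 6.9 kcal/mol at M06-2X/6-311+G(d,p) and 9.6 kcal/mol at ωB97M-V/def2-TZVP. Each alternative can be held against the geometry's own level. From B3LYP-D3(BJ)/def2-SVP to B3LYP/6-31G(d)//B3LYP-D3(BJ)/def2-SVP the barrier, counted from the separated molecules, rises by 8.2 kcal/mol; both barriers are in electronic energy in the gas phase. Likewise, from B3LYP-D3(BJ)/def2-SVP to B3LYP-D3(BJ)/def2-TZVP//B3LYP-D3(BJ)/def2-SVP the barrier, counted from the separated molecules, rises by 6.9 kcal/mol; both barriers are in electronic energy in the gas phase. And from B3LYP-D3(BJ)/def2-SVP to M06-2X/6-311+G(d,p)//B3LYP-D3(BJ)/def2-SVP the barrier, counted from the separated molecules, rises by 4.9 kcal/mol; both barriers are in electronic energy in the gas phase.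

Where does the step lead once the ring has closed? The step has a reaction energy of -30.4 kcal/mol at ωB97M-V/def2-TZVP//B3LYP-D3(BJ)/def2-SVP in the gas phase, in electronic energy, between the minima at the two ends of the path. The path also shows a reaction energy of -23.8 kcal/mol at B3LYP-D3(BJ)/def2-SVP in the gas phase, in electronic energy, between the minima at the two ends of the path. The molecules give a reaction energy of -36.7 kcal/mol at ωB97M-V/def2-TZVP//B3LYP-D3(BJ)/def2-SVP in the gas phase, in electronic energy, between the separate, relaxed molecules of the two sides. The blind forecast of -30.0 kcal/mol for the reaction energy in electronic energy between the separate, relaxed molecules of the two sides at ωB97M-V/def2-TZVP//B3LYP-D3(BJ)/def2-SVP in the gas phase proved 6.7 kcal/mol too high.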